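The methoxy member: `CO[c:9]1o[cH:8][cH:4][cH:1]1.O=C(C(F)(F)F)[CH:2]=[CH2:7]>>CO[C@@:9]12O[C@@H:8]([CH:4]=[CH:1]1)[C@H:2](C(=O)C(F)(F)F)[CH2:7]2`. The bromo member: `Br[c:9]1o[cH:8][cH:4][cH:1]1.O=C(C(F)(F)F)[CH:2]=[CH2:7]>>O=C(C(F)(F)F)[C@H:2]1[C@H:8]2O[C@:9](Br)([CH:1]=[CH:4]2)[CH2:7]1`. The two reactions drawn here belong to one class: read from left to right, each is a Diels-Alder reaction.

One group separates the two structures: the methoxy member carries a methoxy group on C9 of its furan ring, and the bromo member carries a bromine atom on that same carbon. Everything else in the two drawings is shared. Each furan is a five-membered ring of one oxygen and the four carbons C9, C1, C4 and C8; C9 and C8 are the two carbons bonded to the oxygen, and C8 bears a hydrogen. The partner in both reactions is a vinyl ketone: its terminal methylene carbon C7 is double-bonded to C2, and C2 bears a trifluoroacetyl group. Two bonds form, C9-C7 and C8-C2, and no bond breaks. In the same step C7-C2 drops to a single bond, C1-C4 rises to a double bond, and C9-C1 and C4-C8 drop to single bonds. The changed group sits directly on a reacting atom: C9 is one end of the new bond C9-C7. Each product is a bicycle: a six-membered carbon ring runs through C9, C1, C4, C8, C2 and C7, and the former furan oxygen bridges C9 and C8. At the bridgehead C9, the changed group stands beside the oxygen, C1 and C7, and the trifluoroacetyl group stays on C2.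

The energies in both media rest on the geometries optimised in the gas phase; a gap is called only where it is larger than 1.0 kcal/mol; both members' barriers are counted from the separated molecules; electronic energy and the level B3LYP-D3(BJ)/def2-SVP apply to every barrier here. Each member's transition state is the exo one; the endo paths are not compared here. In the gas phase the barrier is 8.2 kcal/mol for the methoxy member and 10.3 kcal/mol for the bromo member: the methoxy member has the lower barrier, by 2.1 kcal/mol. In a conductor-like polarizable continuum model of acetonitrile the calculation gives 8.8 kcal/mol for the methoxy member and 8.6 kcal/mol for the bromo member: the two lie 0.2 kcal/mol apart, too close to call. Between the gas phase and the conductor-like model of acetonitrile the two barriers move by +0.6 kcal/mol (the methoxy member) and -1.7 kcal/mol (the bromo member); the gap, the bromo member's barrier less the methoxy member's, goes from +2.1 kcal/mol to -0.2 kcal/mol: a move of 2.3 kcal/mol. Across 3,459 counted pairs of 3,704 reactions in this class, barriers move by 0.8 kcal/mol in the median, gaps by 0.4 kcal/mol, each taken without its sign; in eight of ten pairs the gap moves by 1.0 kcal/mol at most; counted over the 2,014 pairs whose gap is called in the gas phase: the same order in the conductor-like model of acetonitrile in 1,714, the other order in 3, too close to call in 297; this pair is among those counted. Should a further pair of this class come up, carry the gap over from the gas phase to the conductor-like model of acetonitrile unchanged and allow 1.0 kcal/mol, which covers eight cases of ten; a single barrier is another matter: its median move, 0.8 kcal/mol, is at least twice the gap's, 0.4 kcal/mol; what is counted is what the change of medium does to a pair's gap, not the error of the continuum model. Worked on this pair: a move of 2.3 kcal/mol, beyond the allowance of 1.0 kcal/mol; the pair's order, called in the gas phase, comes too close to call in the conductor-like model of acetonitrile.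

How often such an estimate holds was counted on some computed cases of the class; for further cases it may hold less often.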